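The bonds to be made and broken can be read from the atom labels of the reaction as drawn, `Cc1ccc([C:1](/[CH:6]=[CH:9]\[CH:5]=[CH2:4])=[O:7])cc1>>Cc1ccc([C:1]2=[CH:6][CH:9]=[CH:5][CH2:4][O:7]2)cc1`. As drawn, from left to right, this step is a 6 pi electrocyclic ring closure. The reactant is a neutral, open-chain ketone. Its carbonyl carbon C1 carries the carbonyl oxygen O7, an aryl ring with a methyl group para to C1, and the chain C6, C9, C5, C4. Along the six atoms O7, C1, C6, C9, C5 and C4, double and single bonds alternate: double bonds join O7 to C1, C6 to C9 and C5 to C4, and single bonds join C1 to C6 and C9 to C5. The double bond between C6 and C9 is drawn cis, with C1 and C5 on the same side of it. C6, C9 and C5 each carry one hydrogen, C4 is a methylene end with two, and C1 carries none. O7 and C4 are the two ends of this six-atom stretch, and C4-O7 forms between them. It is the one new bond, and no bond breaks outright. The other five bonds change order. C5-C9 rises to a double bond, and C6-C1 rises to a double bond. C4-C5 drops to a single bond, C9-C6 drops to a single bond, and C1-O7 drops to a single bond. No hydrogen changes its atom. The new ring of the product has six atoms, five carbons and one oxygen: O7 is now a ring oxygen between C1 and C4, C4 remains a methylene group, and C1 bears the aryl ring at one end of a ring double bond. Gas phase, electronic energies, barriers from the reactant at its lowest located minimum; the geometries come from B3LYP-D3(BJ)/def2-SVP. This step's barrier reads 23.6 kcal/mol at M06-2X/def2-TZVP and 22.7 kcal/mol at ωB97M-V/def2-TZVP, a move by -0.9 kcal/mol. For that change the class's median is -0.4 kcal/mol over 171 steps computed alike; eight of ten lie between -1.0 kcal/mol and +0.2 kcal/mol; this step lies inside that span. Between M06-2X/def2-TZVP and ωB97M-V/def2-TZVP the class's median move is small, -0.4 kcal/mol: on a next step of this class computed alike it is the allowance that counts: 0.6 kcal/mol around the barrier at M06-2X/def2-TZVP with the median added, as in eight of ten or more of these steps. Held against this step: the sum, 23.2 kcal/mol, lies 0.5 kcal/mol from the barrier at ωB97M-V/def2-TZVP, 22.7 kcal/mol: inside the allowance.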